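`CO[C:7]([O:1][CH2:8][C:9](Cl)=[CH2:6])=[CH2:3]`

When you change nothing but the group on C9, how high is the barrier of this rearrangement, and which other quantity goes along with it?

Start with the chloro member, `CO[C:7]([O:1][CH2:8][C:9](Cl)=[CH2:6])=[CH2:3]>>CO[C:7](=[O:1])[CH2:3][CH2:6][C:9](Cl)=[CH2:8]`. You have one chain of six atoms to follow: C3, C7, O1, C8, C9 and C6. Its two ends, C3 and C6, are both methylene carbons. What has to happen? C3-C6 forms and O1-C8 breaks, in the same step. At the transition state the reacting atoms form a ring of six atoms. In that step C7-O1 rises to a double bond, C8-C9 rises to a double bond, C3-C7 drops to a single bond and C9-C6 drops to a single bond. You can read the result off `[CH2:8]=[C:9](Cl)[CH2:6][CH2:3][C:7](=[O:1])OC`: C7 now belongs to an ester group, and the new carbon-carbon double bond joins C9 to C8.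

All five members share those six atoms and those changes. What differs? Just the group on C9, and C9 is itself one of the six reacting atoms, the middle carbon of the unit C8, C9, C6. The group therefore sits directly on the ring, on an atom that belongs to neither the bond that forms nor the bond that breaks.

How do the members sort as drawn? In `[CH2:6]=[C:9](CC)[CH2:8][O:1][C:7](=[CH2:3])OC` and `[CH2:3]=[C:7](OC)[O:1][CH2:8][C:9](=[CH2:6])C(C)C` the group on C9 is built of carbon and hydrogen alone, ethyl in the first and isopropyl in the second. In `[CH2:6]=[C:9](C#N)[CH2:8][O:1][C:7](=[CH2:3])OC` and `[CH2:3]=[C:7](OC)[O:1][CH2:8][C:9](=[CH2:6])C(F)(F)F` C9 bears a carbon bonded to other elements: the nitrogen of the cyano group, the three fluorines of the trifluoromethyl group. In `[CH2:6]=[C:9](Cl)[CH2:8][O:1][C:7](=[CH2:3])OC` the atom bonded to C9 is chlorine itself. That makes three kinds of group at one position.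

How high is the climb? Before the heights, one convention: barriers are counted from the reactant at its lowest located minimum; unless something else is named they are given in electronic energy, in the gas phase, at ωB97M-V/def2-TZVP//B3LYP-D3(BJ)/def2-SVP. The calculation places the five members in rising order of the barrier in electronic energy above the reactant at its lowest located minimum at ωB97M-V/def2-TZVP//B3LYP-D3(BJ)/def2-SVP in the gas phase: the cyano member, 20.9 kcal/mol; the trifluoromethyl member, 22.5 kcal/mol; the ethyl member, 25.2 kcal/mol, and the chloro member, 25.4 kcal/mol, and the isopropyl member, 26.0 kcal/mol, about the same.

Now look at the bond that is forming. How long is C3-C6 at the transition state? In rising order of the length of C3-C6 at the transition state: the cyano member, 2.24 Å; the trifluoromethyl member, 2.29 Å; the chloro member, 2.36 Å; the ethyl member, 2.46 Å, and the isopropyl member, 2.47 Å, about the same. Does the C3-C6 distance go along with the barrier? Among the five members, in every pair that differs in both, the lower barrier in electronic energy above the reactant at its lowest located minimum at ωB97M-V/def2-TZVP//B3LYP-D3(BJ)/def2-SVP in the gas phase goes with the shorter C3-C6 distance at the transition state. The breaking bond is next, O1-C8. How long has it become at that point? In rising order of the length of O1-C8 at the transition state: the cyano member, 1.69 Å; the trifluoromethyl member, 1.74 Å; the chloro member, 1.79 Å; the ethyl member, 1.86 Å, and the isopropyl member, 1.87 Å, about the same. Does the O1-C8 distance go along with the barrier? Among the five members, in every pair that differs in both, the lower barrier in electronic energy above the reactant at its lowest located minimum at ωB97M-V/def2-TZVP//B3LYP-D3(BJ)/def2-SVP in the gas phase goes with the shorter O1-C8 distance at the transition state.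

Now the two ends of the reaction, one member at a time. Here you have a reaction energy for the chloro member of -37.6 kcal/mol in electronic energy between the separate, relaxed molecules of the two sides at ωB97M-V/def2-TZVP//B3LYP-D3(BJ)/def2-SVP in the gas phase, and a reaction energy for the cyano member of -38.7 kcal/mol in electronic energy between the separate, relaxed molecules of the two sides at ωB97M-V/def2-TZVP//B3LYP-D3(BJ)/def2-SVP in the gas phase. For the two groups of carbon and hydrogen alone, you find a reaction energy for the ethyl member of -36.9 kcal/mol in electronic energy between the separate, relaxed molecules of the two sides at ωB97M-V/def2-TZVP//B3LYP-D3(BJ)/def2-SVP in the gas phase, and a reaction energy for the isopropyl member of -35.9 kcal/mol in electronic energy between the separate, relaxed molecules of the two sides at ωB97M-V/def2-TZVP//B3LYP-D3(BJ)/def2-SVP in the gas phase. The trifluoromethyl group brings a reaction energy for the trifluoromethyl member of -37.6 kcal/mol in electronic energy between the separate, relaxed molecules of the two sides at ωB97M-V/def2-TZVP//B3LYP-D3(BJ)/def2-SVP in the gas phase. Does the reaction energy go along with the barrier here? Among the five members, in every pair that differs in both, the lower barrier in electronic energy above the reactant at its lowest located minimum at ωB97M-V/def2-TZVP//B3LYP-D3(BJ)/def2-SVP in the gas phase goes with the lower reaction energy between the separate, relaxed molecules of the two sides; in two further pairs the barrier differs though the reaction energy does not.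

Next come the bond orders. Bond orders are Wiberg bond orders in the IAO basis, at B3LYP-D3(BJ)/def2-SVP. Where on the path does the saddle point lie? The transition state is early in all five members. How much of the change is done, member by member? The two forming and breaking bonds have made 36% of their change in bond order on average at the transition state of the chloro member, and the two forming and breaking bonds have made 36% of their change in bond order on average at the transition state of the trifluoromethyl member. Which of the two bonds has come further in the other three? The two forming and breaking bonds have made 35% of their change in bond order on average at the transition state of the cyano member, and C3-C6 and O1-C8 are about equally far along at the transition state of the cyano member. The two forming and breaking bonds have made 37% of their change in bond order on average at the transition state of the ethyl member, and at the transition state of the ethyl member, O1-C8 is further along than C3-C6. The two forming and breaking bonds have made 36% of their change in bond order on average at the transition state of the isopropyl member, and at the transition state of the isopropyl member, C3-C6 is less advanced than O1-C8.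

One question remains for you: how evenly do the two bonds change in each member? In rising order of the synchronicity at the transition state: the isopropyl member, 0.70, and the ethyl member, 0.71, about the same; the chloro member, 0.81; the trifluoromethyl member, 0.93, and the cyano member, 0.98, about the same.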